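`CC[C:2]([CH:1]=[CH2:9])=[CH2:7].O=C[CH:5]=[CH2:8]`

Look at the two molecules the way the forecaster did, with nothing but the drawings. The forecaster thought at once of a four-carbon unit closing onto a double bond to give a ring. It reasoned that the aldehyde group should pull electron density out of one molecule, and that the ethyl group should push some into the other. With partners polarised in this way, the forecaster expected the two new bonds to develop unevenly. C7-C8 was expected to join the two most reactive ends and to be the shorter contact at the saddle point. C9-C5 was expected to stay the longer one, since the forecaster thought that C5, bearing the aldehyde group, would be the less eager end. With both contacts still long, the forecaster concluded that the transition state should come early on the path. What about the height of the climb? The forecaster reasoned that the electronic cost should be moderate, and that the freedom given up when two separate molecules become one should add a heavy penalty in free energy. It expected the alkyl group and the carbonyl group to take only a small amount off.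

Now let us name things properly before you meet any computed value: partner A is `[CH2:9]=[CH:1][C:2](=[CH2:7])CC`, which bears C1, C2, C7 and C9, and partner B is `[CH2:8]=[CH:5]C=O`, which bears C5 and C8. You can read the bookkeeping off the drawings. C9-C5 forms and C7-C8 forms, and the product is a cyclohexene that carries the ethyl group on C2 and the aldehyde group on C5. At the saddle point the reacting atoms make a ring of six atoms, in the endo arrangement, with the aldehyde's carbonyl group s-cis to the reacting double bond beside it.

Where do the two new contacts stand at that point? Take the one at the aldehyde-bearing carbon: the optimised structure has C9-C5 at 2.58 Å at the transition state. On this distance, the forecast of 2.52 Å for C9-C5 came out 0.06 Å too short, which counts as a hit. And the other contact? There the calculation finds C7-C8 at 2.10 Å. The forecast of 2.06 Å for C7-C8 came out 0.04 Å too short, which counts as a hit. For scale, the finished ring shows C9-C5 at 1.55 Å at the product end of the path and C7-C8 at 1.55 Å.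

Distances are one way of looking at it; you can also ask how much bonding is already there. A word on terms: by bond order is meant the Wiberg bond order in the IAO basis, by charge the IAO charge, at B3LYP-D3(BJ)/def2-SVP. In the calculation, C9-C5 stands at 20% of its change in bond order at the transition state, and C7-C8 stands at 43% of its change in bond order. Put the pair on one scale and on average the two forming bonds stand at 31% of their change in bond order. As for the place of the saddle point on the path, the blind forecast that the transition state would be early holds: this is an early transition state.

Is any charge passed across as the contacts develop? Yes: partner A has given up 0.14 e of charge at the transition state.

That leaves the energies, and you need the convention for them: energies are given in free energy (harmonic, 1 M) at ωB97M-V/def2-TZVP//B3LYP-D3(BJ)/def2-SVP in the gas phase, unless something else is named, and a barrier is counted from the separated molecules. How is the product placed against the starting pair? The computed result is a reaction energy in free energy (harmonic, 1 M) between the separate, relaxed molecules of the two sides at ωB97M-V/def2-TZVP//B3LYP-D3(BJ)/def2-SVP in the gas phase that comes to -29.7 kcal/mol. How high is the climb to get there? The saddle point stands for a barrier of 29.0 kcal/mol in free energy (harmonic, 1 M) above the separated molecules at ωB97M-V/def2-TZVP//B3LYP-D3(BJ)/def2-SVP in the gas phase. Regarding that height, the blind forecast of 28.5 kcal/mol for the barrier in free energy (harmonic, 1 M) above the separated molecules at ωB97M-V/def2-TZVP//B3LYP-D3(BJ)/def2-SVP in the gas phase came out 0.5 kcal/mol too low, which counts as a hit.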